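Start with the bonds to be made and broken, named by their atom labels, on this drawing: `CC(=O)OC[C:5]#[N+:8][N-:4][C:7](C)=[O:2]>>CC(=O)OC[c:5]1[o:2][c:7](C)[n:4][n:8]1`. The step drawn here, read from left to right, is a ring closure of an N-acyl nitrile imine to a 1,3,4-oxadiazole. One bond forms, C5-O2, and none breaks. The reactant is an open chain. Its C5 is triple-bonded to N8, N8 carries a positive formal charge, and the neighbouring N4 carries a negative one. N4 is bonded to C7, the carbonyl carbon of an acetyl group, and the carbonyl oxygen of that group is O2. C7 also bears a methyl group. C5 bears a methylene group, and that methylene is bonded to the single-bonded oxygen of an acetate ester. The new C5-O2 bond joins the carbonyl oxygen of the acetyl group to the carbon of the nitrile imine. In the product, C5-N8 becomes a double bond, C7-O2 drops to a single bond, and N4-C7 rises to a double bond. Both formal charges are gone, and the product is neutral. It has a five-membered ring made up of one oxygen, two nitrogens and two carbons. Barriers are heights above the reactant at its lowest located minimum; one level serves throughout, B3LYP-D3(BJ)/def2-SVP, and the energies are electronic; nothing was optimised in a solvent model: the gas-phase geometries are kept, and the energy in such a model is computed on them as they are. The barrier of this step is 6.2 kcal/mol in the gas phase, 7.0 kcal/mol in a conductor-like polarizable continuum model of acetonitrile; that makes a shift of +0.8 kcal/mol. In the class as counted, 134 steps, the shift of the barrier has +1.5 kcal/mol as its median and +0.6 kcal/mol to +1.9 kcal/mol as the span of eight in ten; this step, itself counted, lies within that span. For a further step that belongs to this class, add 1.5 kcal/mol to the value in the gas phase, and the result estimates that step's barrier in the conductor-like model of acetonitrile, the margin being 0.9 kcal/mol (so far does the span reach from its median); the margin tells how well the one medium's barrier can stand in for the other's, nothing on the continuum model's accuracy; with 0.9 kcal/mol of margin on 1.5 kcal/mol, eight cases of ten share the sign of the shift, while its size runs from +0.6 kcal/mol to +1.9 kcal/mol. With this step's own numbers the rule reads 6.2 kcal/mol plus 1.5 kcal/mol, or 7.7 kcal/mol; the calculation in the conductor-like model of acetonitrile gives 7.0 kcal/mol, a distance of 0.7 kcal/mol, inside the margin; with nothing added the gap would be 0.8 kcal/mol.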